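What can be read off the drawing before any number is asked for? The reactant `C[NH:4][NH:5][C:3](C)(C)[CH2:7]O` is a hydrazine. N4 bears a methyl group and the hydrogen H4. N5 bears a hydrogen of its own and is bonded to C3. C3 carries two methyl groups and the hydroxymethyl carbon C7, and the hydroxyl oxygen sits on C7. The products are `C/[N:4]=[NH+:5]\[C-:3](C)C`, drawn with a positive formal charge on N5 and a negative one on C3, and methanol, `O[CH3:7]`. Three bonds are redrawn. C3-C7 breaks. N4-H4 breaks. C7-H4 forms. The hydrogen that leaves N4 ends up on the carbon that leaves C3.

What would somebody say who had only these drawings? The forecaster reasoned that the hydrogen crosses within a small cycle of reacting atoms. It reasoned that a product with separated charges should lie high above the neutral hydrazine, so the transition state should come late. The forecaster thought that C7 could accept the hydrogen only once its bond to C3 had begun to lengthen. It therefore expected the carbon-carbon cleavage to come before the loss of the hydrogen from N4, and it expected a path in two stages over one saddle point. The forecaster argued that the small cycle, the transfer to an unactivated carbon and the charged product should together make the barrier very high, although it thought the hydroxyl group would temper this somewhat.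

Before any of that can be tested, two conventions have to be fixed. For energies: unless something else is named, an energy here is an electronic energy at B3LYP-D3(BJ)/def2-SVP in the gas phase, and a barrier is counted from the minimum at the reactant end of the path. For the bonds: by bond order is meant the Wiberg bond order in the IAO basis, by charge the IAO charge.

Now the path, from the reactant end. What has to be known at the start of the stretch is where the three bonds stand and what has been paid so far: at 1% of the stretch of the path in which the bonds change the electronic energy at B3LYP-D3(BJ)/def2-SVP in the gas phase is 26.5 kcal/mol above the minimum at the reactant end of the path, with C7-H4 at 2.19 Å (bond order 0.02), C3-C7 at 1.91 Å (0.83), N4-H4 at 1.02 Å (0.90).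

The next thing to look at is the hydrogen, which has two partners to choose between. Close to the top of the path, at 75% of that stretch the energy is 64.8 kcal/mol, with C7-H4 at 1.35 Å (bond order 0.58), C3-C7 at 2.70 Å (0.18), N4-H4 at 1.36 Å (0.37).

How are the two bonds to H4 related? The calculation finds that along the path C7-H4 and N4-H4 change together. On the carbon-carbon bond against the bond from N4 to its hydrogen: the blind forecast that C3-C7 would change before N4-H4 along the path has the numbers leaning in its favour: they put C3-C7 ahead, though not by enough on every measure for a firm call.

Where does the saddle point lie? In the computed path the transition state lies at 72% of the stretch of the path in which the bonds change. As to its position, the blind forecast that the transition state would be late does not hold: judged by how far the bond changes have come, the transition state is central. The forecast that the path would run in two stages does not hold: the path has a single stage.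

How high is the top? The path's own answer is a 66.6 kcal/mol barrier in electronic energy above the minimum at the reactant end of the path at B3LYP-D3(BJ)/def2-SVP in the gas phase. A single-point energy on the same geometries gives a 75.5 kcal/mol barrier in electronic energy above the minimum at the reactant end of the path at ωB97M-V/def2-TZVP//B3LYP-D3(BJ)/def2-SVP in the gas phase. For the height, the blind forecast of 60.0 kcal/mol for the barrier in electronic energy above the minimum at the reactant end of the path at B3LYP-D3(BJ)/def2-SVP in the gas phase was 6.6 kcal/mol too low.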